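`CC[C:5]#[N+:1][CH2-:4].C[Se][CH:8]=[CH2:7]`

The question is what the group on C8 does to the barrier and the transition state when the nitrile ylide `[CH2-][N+]#CCC` adds to `C=C[Se]C` or to `C=CCC=C`.

The methylseleno member is drawn as `CC[C:5]#[N+:1][CH2-:4].C[Se][CH:8]=[CH2:7]>>CC[C:5]1=[N:1][CH2:4][C@H:8]([Se]C)[CH2:7]1`. In the ylide, C4 is the anionic methylene end and N1 the cationic nitrogen. C5 is triple-bonded to N1 and carries the ethyl group. The ylide is identical in both members. In each alkene, C7 is the terminal methylene carbon and C8 carries the group that varies. In the methylseleno member, selenium is bonded directly to C8, and the methyl group sits on selenium. In the allyl member, C8 carries a methylene carbon, and that carbon links C8 to the double bond of the group. Two bonds form: C5-C7 and C4-C8. The changed group therefore stands on an atom that gains a bond. The product of either member is drawn with a five-membered ring holding one nitrogen.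

From the structures one would expect an electron-rich dipole, and the barrier should depend mainly on how well the alkene would accept electron density. The forecaster judged the allyl alkene to be a plain, unactivated partner, since its remote double bond would not conjugate with the reacting one. It reasoned that selenium would donate weakly through its lone pair. It argued that the polarizability of selenium and its low-lying antibonding orbitals should still lower the acceptor orbital of the alkene. The forecaster concluded that the methylseleno alkene would be a better partner than the allyl alkene. It expected the lower barrier for the methylseleno member, with a moderate gap between the two.

Unless something else is named, barriers are counted from the separated molecules and given in electronic energy, in the gas phase, at ωB97M-V/def2-TZVP//B3LYP-D3(BJ)/def2-SVP. The blind forecast that the methylseleno member would have the lower barrier holds: the barrier in electronic energy above the separated molecules at ωB97M-V/def2-TZVP//B3LYP-D3(BJ)/def2-SVP in the gas phase for the methylseleno member, 4.6 kcal/mol, is lower than that for the allyl member, 6.6 kcal/mol. For the size of the gap, the blind forecast of 2.5 kcal/mol for the gap by which the methylseleno member would lie below the other, both barriers taken in electronic energy above the separated molecules at ωB97M-V/def2-TZVP//B3LYP-D3(BJ)/def2-SVP in the gas phase, came out 0.5 kcal/mol too large, which counts as a hit. On the exchange of groups itself, the calculation has it that the barrier in electronic energy above the separated molecules at ωB97M-V/def2-TZVP//B3LYP-D3(BJ)/def2-SVP in the gas phase of the allyl member lies 2.0 kcal/mol above that of the methylseleno member.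

Now the transition state of each member. C4-C8 is the bond at the changed atom, and it is the one to ask about next. C4-C8 at the transition state of the allyl member, 2.52 Å, is shorter than that bond at the transition state of the methylseleno member, 2.62 Å. Then comes C5-C7, at the unsubstituted end of the alkene. C5-C7 at the transition state of the methylseleno member, 2.38 Å, is shorter than that bond at the transition state of the allyl member, 2.42 Å. The two forming bonds can also be set against each other inside each member. C4-C8 at the transition state of the methylseleno member, 2.62 Å, is longer than C5-C7, 2.38 Å. C5-C7 at the transition state of the allyl member, 2.42 Å, is shorter than C4-C8, 2.52 Å.

For progress along the path, bond orders are Wiberg bond orders in the IAO basis, at B3LYP-D3(BJ)/def2-SVP. The mean share of their change in bond order that the two forming bonds have made at the transition state of the methylseleno member, 23%, and that at the transition state of the allyl member, 24%, are about the same. C5-C7 and C4-C8 are about equally far along at the transition state of the methylseleno member, and at the transition state of the allyl member, C5-C7 and C4-C8 are about equally far along. The transition state is early in both members. On how evenly the two bonds change, the synchronicity at the transition state of the allyl member, 0.98, is larger than that at the transition state of the methylseleno member, 0.91. At the end of the step, the reaction energy in electronic energy between the separate, relaxed molecules of the two sides at ωB97M-V/def2-TZVP//B3LYP-D3(BJ)/def2-SVP in the gas phase for the methylseleno member, -78.7 kcal/mol, and that for the allyl member, -79.3 kcal/mol, are about the same.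

Which distance at the transition state goes with the barrier in this pair?

In this pair the lower barrier in electronic energy above the separated molecules at ωB97M-V/def2-TZVP//B3LYP-D3(BJ)/def2-SVP in the gas phase goes with the longer C4-C8 distance at the transition state.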